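`CC(C)(C)/[CH:5]=[CH:9]/[CH2:7][N:1]=[N+:2]=[N-:6]>>CC(C)(C)[C@@H:5]([CH:9]=[CH2:7])[N:6]=[N+:2]=[N-:1]` and `c1ccc(/[CH:5]=[CH:9]/[CH2:7][N:1]=[N+:2]=[N-:6])nc1>>c1ccc([C@@H:5]([N:6]=[N+:2]=[N-:1])[CH:9]=[CH2:7])nc1`.

As drawn, from left to right, either reaction is a [3,3]-sigmatropic shift of an allylic azide (Winstein rearrangement).

One swap separates the two: the tert-butyl member has a tert-butyl group on C5, and the 2-pyridyl member has a 2-pyridyl ring there, joined through the ring carbon next to the ring nitrogen. Everything else in the two reactants is the same. Each is a trans alkene, C5 doubly bonded to C9, with C9 joined to the methylene carbon C7; C7 carries the azide through N1, and the azide chain runs N1, N2, N6, with N6 as the free end. The bond changes are the same in both members. N6-C5 forms and N1-C7 breaks. C7-C9 rises to a double bond, and C9-C5 drops to a single bond. Note the position: the changed group sits directly on C5, an atom that gains a bond. Its own bond to C5 stays intact. Products: each is again an allylic azide, now with N6 on C5, N1 as the free end of the azide, and C9 doubly bonded to C7, a terminal methylene. C5 holds four different groups in each product: hydrogen, the azide, the vinyl group, and the tert-butyl group or the 2-pyridyl ring.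

The numbers compared are electronic energies in the gas phase; either member's barrier starts from the reactant at its lowest located minimum; the geometries come from B3LYP-D3(BJ)/def2-SVP for both levels; gaps of 1.0 kcal/mol or less are left uncalled.

The barriers at M06-2X/def2-TZVP are 26.9 kcal/mol for the tert-butyl member and 29.0 kcal/mol for the 2-pyridyl member: the tert-butyl member has the lower one, by 2.1 kcal/mol.

The tert-butyl member's barrier stands at 26.3 kcal/mol and the 2-pyridyl member's at 27.9 kcal/mol at ωB97M-V/def2-TZVP, a gap of 1.6 kcal/mol with the tert-butyl member as the lower.

The barriers move by -0.6 kcal/mol for the tert-butyl member and by -1.1 kcal/mol for the 2-pyridyl member between M06-2X/def2-TZVP and ωB97M-V/def2-TZVP; with its sign, as the 2-pyridyl member's barrier less the tert-butyl member's, the gap reads +2.1 kcal/mol and then +1.6 kcal/mol: a move of 0.5 kcal/mol.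

Taking the counted pairs of the class together, 106 pairs of 82 reactions, by size, the median move is 0.9 kcal/mol for a barrier and 0.3 kcal/mol for a gap, and eight gaps of ten move by 0.4 kcal/mol or less; 88 of the pairs have a gap that is called at M06-2X/def2-TZVP: at ωB97M-V/def2-TZVP the order is kept in 88 of these, turned round in none and too close to call in none; the count holds this pair too.

Should a further pair of this class come up, what the gap is at M06-2X/def2-TZVP serves as the estimate at ωB97M-V/def2-TZVP, and 0.4 kcal/mol is what eight of ten keep within; the barriers themselves move at least twice as far: 0.9 kcal/mol in the median against 0.3 kcal/mol; what is counted is how the change of level carries through a pair, not the error of either level.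

With 0.5 kcal/mol, the move of this pair's gap lies beyond the 0.4 kcal/mol that eight of ten keep; the pair's order holds: the tert-butyl member has the lower barrier at M06-2X/def2-TZVP and at ωB97M-V/def2-TZVP.

How often such an estimate holds was counted on some computed cases of the class; for further cases it may hold less often.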